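Let us start with what is drawn on the board: `C=C(C)/[CH:6]=[CH:9]/[C:5](C)=[O:8]`. C5 is the carbonyl carbon; it carries a methyl group and the oxygen O8. C9 sits next to it, bears one hydrogen, and is joined by a double bond to C6. C6 also bears one hydrogen and carries the isopropenyl group. So we have a ketone, an alkene beside it, and a further alkene at the other end of the chain.

The product is `C=C(C)[CH:6]1[C:5]2(C)[O:8][CH:9]21`. The C5-C6 bond forms and the C9-O8 bond forms. C6-C9 drops to a single bond, and C5-O8 drops to a single bond. As drawn, the product holds two three-membered rings that share the bond between C5 and C9: one ring of three carbons, one ring with the oxygen. At the saddle point the reacting atoms C5, C6, C9 and O8 make up a ring of four.

What would one expect from the structures alone? The forecaster reasoned that a conjugated ketone is traded for two tiny rings, so the step should cost a great deal of energy. It reasoned that the transition state should therefore be late, with both new bonds developed. The forecaster argued that a closure of two pi bonds on each other over four atoms lacks orbital support, so the barrier should lie above ordinary pericyclic values. On the sequence, the forecaster thought that closing the carbon-oxygen bond first would leave unpaired electrons at C5 and at C6, where the isopropenyl group could delocalise one of them. The other sequence would leave them on C9 and on oxygen, which the forecaster judged the poorer arrangement. It concluded that C9-O8 should change before C5-C6, and that the path would run in two stages over one saddle point.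

Now we walk the path. Two conventions before any number: energies are given in electronic energy at B3LYP-D3(BJ)/def2-SVP in the gas phase, unless something else is named, and a barrier is counted from the minimum at the reactant end of the path; and bond orders are Wiberg bond orders in the IAO basis and charges are IAO charges.

We look at the two gaps that have to close, at the reactant end of the stretch: at 1% of the stretch of the path in which the bonds change the electronic energy at B3LYP-D3(BJ)/def2-SVP in the gas phase is 26.6 kcal/mol above the minimum at the reactant end of the path, with C5-C6 at 2.29 Å (bond order 0.05), C9-O8 at 2.27 Å (0.11).

Where do the two new bonds pass the midpoint of their change? C5-C6 reaches half of its change at 71% of the stretch of the path in which the bonds change, and C9-O8 reaches half of its change at 72% of that stretch. As for which of the two goes first, the blind forecast that C9-O8 would change before C5-C6 along the path stays open: the calculation does not settle it.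

Next we ask where the summit stands. In the calculation, the transition state comes at 78% of the stretch of the path in which the bonds change. On its position, the blind forecast that the transition state would be late holds: judged by how far the bond changes have come, the transition state is late. There, at the transition state, C5-C6 and C9-O8 are about equally far along.

How high is that summit? The path's own level yields a barrier in electronic energy above the minimum at the reactant end of the path at B3LYP-D3(BJ)/def2-SVP in the gas phase that comes to 78.4 kcal/mol. A single point on the same geometry gives a barrier in electronic energy above the minimum at the reactant end of the path at ωB97M-V/def2-TZVP//B3LYP-D3(BJ)/def2-SVP in the gas phase that comes to 76.5 kcal/mol. The blind forecast of 70.0 kcal/mol for the barrier in electronic energy above the minimum at the reactant end of the path at B3LYP-D3(BJ)/def2-SVP in the gas phase lies 8.4 kcal/mol under the calculated value.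

Then the form of the path as a whole: the blind forecast that the path would run in two stages does not hold: the path has a single stage.

Finally we look at the same two contacts at the product end of the stretch, where at 99% of the stretch of the path in which the bonds change the electronic energy at B3LYP-D3(BJ)/def2-SVP in the gas phase is 66.0 kcal/mol above the minimum at the reactant end of the path, with C5-C6 at 1.57 Å (bond order 0.88), C9-O8 at 1.55 Å (0.87).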